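`CC(C)O/[CH:5]=[CH:6]\[CH2:7][O:9][C:8]#[N:1]>>CC(C)O[C@@H:5]([CH:6]=[CH2:7])[N:1]=[C:8]=[O:9]`

`COC(OC)/[CH:5]=[CH:6]\[CH2:7][O:9][C:8]#[N:1]>>COC(OC)[C@@H:5]([CH:6]=[CH2:7])[N:1]=[C:8]=[O:9]`

The pair shown is made of two reactions of a single class: from left to right as drawn, a [3,3]-sigmatropic rearrangement of an allylic cyanate or thiocyanate to an isocyanate or isothiocyanate each time.

The same chain runs through both reactions: N1 triple-bonded to C8, C8 joined to O9, O9 joined to the methylene carbon C7, C7 joined to C6, and C6 double-bonded to C5. The left-hand side of the isopropoxy member and of the dimethoxymethyl member is an open-chain cyanate carrying a carbon-carbon double bond. The right-hand side of each is an isocyanate, with its nitrogen on C5 and a vinyl group, C6 and C7, on that same carbon. The right-hand side has a new bond, N1-C5, and the bond O9-C7 is gone. Along the chain, C8-O9 rises to a double bond, C7-C6 rises to a double bond, N1-C8 drops to a double bond and C6-C5 drops to a single bond.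

One group is changed, and it is the substituent on C5. In the isopropoxy member, the isopropoxy group is bonded to C5 through its oxygen. In the dimethoxymethyl member, the dimethoxymethyl group is bonded to C5 through the carbon bearing its two methoxy groups. On both sides of each reaction this group stands directly on C5, an atom whose bonds change.

The same structures, optimised at B3LYP-D3(BJ)/def2-SVP, are used for both kinds of energy, and the harmonic frequencies come from that level; both reaction energies are defined alike: the difference between the reactant and the product, each at its lowest located minimum, with the left-hand side subtracted; the level B3LYP-D3(BJ)/def2-SVP and the gas phase are common to the four reaction energies; lower means more negative or less positive, and a lower member is named only where the two differ by more than 1.0 kcal/mol; in the zero-point-corrected energy each molecule's electronic energy is raised by the zero-point energy of its harmonic vibrations.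

Taken in electronic energy, the reaction energy is -25.0 kcal/mol in the isopropoxy member's case and -30.8 kcal/mol in the dimethoxymethyl member's: a difference of 5.8 kcal/mol, and the dimethoxymethyl member lies lower.

In the zero-point-corrected energy, -25.2 kcal/mol is computed as the reaction energy of the isopropoxy member, -30.8 kcal/mol as that of the dimethoxymethyl member; the two differ by 5.6 kcal/mol, with the dimethoxymethyl member the lower.

The difference, the dimethoxymethyl member's reaction energy less the isopropoxy member's, is itself a reaction energy: that of a formal exchange, the dimethoxymethyl member's reaction run forwards and the isopropoxy member's run backwards.

From electronic energy to the zero-point-corrected energy, -0.2 kcal/mol is the shift of the isopropoxy member's reaction energy and 0.0 kcal/mol that of the dimethoxymethyl member's; the difference was -5.8 kcal/mol and becomes -5.6 kcal/mol: a change of 0.2 kcal/mol.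

The count for this class covers 205 pairs built from 147 reactions: by size, reaction energies shift by 0.4 kcal/mol in the median and differences change by 0.2 kcal/mol; eight in ten differences change by no more than 0.4 kcal/mol; for the 151 pairs that can be ranked in electronic energy, the ranking in the zero-point-corrected energy is the same in 148, reversed in none and too close to call in 3; this pair was itself counted.

In the case of one more pair from this class, take the difference in the zero-point-corrected energy to be its value in electronic energy: within 0.4 kcal/mol of that value eight times out of ten; the lower member stays the lower in 148 of 151 pairs that can be ranked; the 0.2 kcal/mol of a difference compares with 0.4 kcal/mol for a reaction energy on its own: at least double; the accuracy of the harmonic treatment is not what these counts test.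

This pair's own difference changes by 0.2 kcal/mol between the two settings, within the rule's 0.4 kcal/mol; the ranking is the same both times: the dimethoxymethyl member lies lower in electronic energy and in the zero-point-corrected energy.

How often such an estimate holds was counted on some computed cases of the class; for further cases it may hold less often.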